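`O[CH:8]=[O:6].C[C:9](N)=[CH2:7]`

Student: How far does the barrier of this ring closure move when the saddle point and its minima are taken to other levels?

Tutor: Begin with the ring in which the bonds change. At the saddle point the reacting atoms O6, C8, C7 and C9 form a ring of four atoms. Two of them come from `O[CH:8]=[O:6]`, where C8 carries a hydroxyl group and is drawn with a double bond to O6. The other two come from `C[C:9](N)=[CH2:7]`, where C9 carries a methyl group and an amino group and is drawn with a double bond to the methylene carbon C7. To reach `C[C@:9]1(N)[O:6][C@@H:8](O)[CH2:7]1`, two new bonds are needed. C7-C8 forms, and C9-O6 forms. Within each partner, C9-C7 drops to a single bond, and C8-O6 drops to a single bond.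

Now the open questions. How high is the climb to this saddle point? What does each further level give for it, when the structures stay as they were optimised and only the energies are taken anew?

An energy needs its convention, and here barriers are counted from the separated molecules; unless something else is named they are given in electronic energy, in the gas phase, at B3LYP-D3(BJ)/def2-SVP. For the climb itself the calculation gives a barrier of 32.0 kcal/mol in electronic energy above the separated molecules at B3LYP-D3(BJ)/def2-SVP in the gas phase.

Take the other levels one after another, by name. The next one gives a barrier of 33.3 kcal/mol in electronic energy above the separated molecules at M06-2X/def2-TZVP//B3LYP-D3(BJ)/def2-SVP in the gas phase. Set against the geometry's own level, going from B3LYP-D3(BJ)/def2-SVP to M06-2X/def2-TZVP//B3LYP-D3(BJ)/def2-SVP, in electronic energy in the gas phase, raises the barrier, counted from the separated molecules, by 1.2 kcal/mol.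

Then comes the remaining one, for which the calculation gives a barrier of 31.9 kcal/mol in electronic energy above the separated molecules at ωB97M-V/def2-TZVP//B3LYP-D3(BJ)/def2-SVP in the gas phase. As for its shift, going from B3LYP-D3(BJ)/def2-SVP to ωB97M-V/def2-TZVP//B3LYP-D3(BJ)/def2-SVP, in electronic energy in the gas phase, moves the barrier, counted from the separated molecules, by 0.1 kcal/mol, which counts as about the same.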